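Which groups sit on or next to the reacting atoms of `COC(=O)C[C:6]#[N+:7][S-:5].C1CC1[CH:3]=[CH2:4]>>COC(=O)C[C:6]1=[N:7][S:5][CH2:4][C@@H:3]1C1CC1`? C6 carries a methylene group, and that methylene carbon carries the methyl ester group. C3 carries a cyclopropyl group and one hydrogen. C4 is a methylene end with two hydrogens.

As drawn, from left to right, this step is a 1,3-dipolar cycloaddition of a nitrile sulfide to an alkene.

What is each molecule? The molecule `COC(=O)C[C:6]#[N+:7][S-:5]` ends in a chain of three atoms, C6, N7 and S5, with a triple bond joining C6 and N7. N7 bears a formal positive charge and S5 a formal negative charge, and S5 has N7 as its one neighbour. The molecule `[CH2:4]=[CH:3]C1CC1` is a three-membered carbon ring with a vinyl group on one ring carbon, and the double bond of that vinyl group is C3-C4.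

Which bonds are new? Two bonds form. C6-C3 forms between the carbon end of the chain and the alkene carbon that bears the cyclopropyl group. S5-C4 forms between the sulfur end of the chain and the methylene end of the alkene.

Which bonds keep their atoms and change their order? C6-N7 drops to a double bond. C3-C4 drops to a single bond. No bond breaks as drawn.

What stays as it was? The ester group, the methylene carbon beside C6 and the cyclopropyl group keep all their bonds, and the nitrogen-sulfur bond stays single.

What is new in the product, `COC(=O)C[C:6]1=[N:7][S:5][CH2:4][C@@H:3]1C1CC1`? A five-membered ring now holds C6, N7, S5, C4 and C3. The formal charges on N7 and S5 are gone. C6 bears the side chain with the ester group and a double bond to N7, C4 bears two hydrogens and S5, and C3 bears the cyclopropyl group and one hydrogen as a stereocentre.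

In this class two molecules meet at the saddle point; level, geometries and harmonic frequencies: B3LYP-D3(BJ)/def2-SVP; ideal gases, 298.15 K, 1 atm each; barriers count from the separated molecules. From electronic to Gibbs free energy a barrier adds three changes: zero-point energy, thermal enthalpy, and entropy times minus the temperature. In electronic energy 4.0 kcal/mol, in free energy 18.8 kcal/mol: this reaction's correction comes to +14.8 kcal/mol. The entropy term alone comes to +14.3 kcal/mol: at the saddle point two molecules move as one unit, and free motion has turned into vibration. Four in five of 491 counted reactions of the class show a correction from +12.2 kcal/mol to +14.8 kcal/mol, median +13.3 kcal/mol; here it lies at the upper end of that range. A margin of 1.5 kcal/mol around the electronic barrier plus 13.3 kcal/mol took in at least four in five of these reactions: keep it for a further reaction. 4.0 kcal/mol plus 13.3 kcal/mol makes 17.3 kcal/mol; computed: 18.8 kcal/mol; the gap, 1.5 kcal/mol, lies inside the margin.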